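`O=[C:1]=[CH:8]Br.COc1ccccc1[CH:7]=[O:5]>>COc1ccccc1[C@H:7]1[C@@H:8](Br)[C:1](=O)[O:5]1`

`O=[C:1]=[CH:8]Cl.COc1ccccc1[CH:7]=[O:5]>>COc1ccccc1[C@H:7]1[C@@H:8](Cl)[C:1](=O)[O:5]1`

Read from left to right, both reactions drawn here are of one class: each is a [2+2] cycloaddition of a ketene with a carbonyl compound to a beta-lactone.

The single change between the two structures is the halogen on C8: a bromine atom in the bromo member, a chlorine atom in the chloro member. The rest of the drawing is common to both reactions. In each ketene, C8 carries the halogen and one hydrogen and is doubly bonded to C1, and C1 is in turn doubly bonded to the ketene oxygen. The partner in both members is one aldehyde: a benzene ring with a methoxy group and, on the adjacent ring carbon, a formyl group whose carbon is C7 and whose oxygen is O5. Two bonds form in each reaction, C8-C7 and C1-O5. C8-C1 drops to a single bond, and C7-O5 drops to a single bond. The halogen sits directly on a reacting atom, C8, which acquires the new bond to C7. Each product is a four-membered lactone ring with one ring oxygen and three ring carbons. In that ring, C7 bears the methoxyphenyl group, C8 bears the halogen, and C1 retains its carbonyl oxygen and is bonded to O5.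

Every barrier below is an electronic energy in the gas phase; for either member a barrier is the height above the separated molecules; a gap is called only where it is larger than 1.0 kcal/mol; no structure is optimised anew for either level: the geometries are those of B3LYP-D3(BJ)/def2-SVP.

At M06-2X/def2-TZVP, the bromo member has a barrier of 18.1 kcal/mol and the chloro member one of 16.5 kcal/mol: the chloro member has the lower barrier, by 1.6 kcal/mol.

At ωB97M-V/def2-TZVP the calculation gives 17.9 kcal/mol for the bromo member and 16.4 kcal/mol for the chloro member: the two lie 1.5 kcal/mol apart, and the chloro member has the lower barrier.

From M06-2X/def2-TZVP to ωB97M-V/def2-TZVP the bromo member's barrier moves by -0.2 kcal/mol and the chloro member's by -0.1 kcal/mol; with its sign, as the chloro member's barrier less the bromo member's, the gap reads -1.6 kcal/mol and then -1.5 kcal/mol: a move of 0.1 kcal/mol.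

Over 461 counted pairs, made of 357 reactions of this class, a barrier's move has a median size of 1.0 kcal/mol, a gap's move one of 0.2 kcal/mol, and eight of ten gaps move by no more than 0.6 kcal/mol; where the gap is called at M06-2X/def2-TZVP, in 335 pairs, the order holds at ωB97M-V/def2-TZVP in 322, turns in none and is too close to call in 13; the count takes in this pair too.

With a further pair of the class in view, the gap at M06-2X/def2-TZVP carries over to ωB97M-V/def2-TZVP as it is, within 0.6 kcal/mol in eight cases of ten; a single barrier is another matter: its median move, 1.0 kcal/mol, is at least twice the gap's, 0.2 kcal/mol; these numbers leave aside how near either level comes to the truth.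

Here the gap moves by 0.1 kcal/mol, which is within the allowance of 0.6 kcal/mol; the pair's order holds: the chloro member has the lower barrier at M06-2X/def2-TZVP and at ωB97M-V/def2-TZVP.

How often such an estimate holds was counted on some computed cases of the class; for further cases it may hold less often.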